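`C=CC[N+:3](=[CH2:2])[O-:9].C/[CH:8]=[CH:6]/C>>C=CC[N:3]1[CH2:2][C@@H:8](C)[C@H:6](C)[O:9]1`

`C=CC[N+:3](=[CH2:2])[O-:9].C/[CH:8]=[CH:6]/C(F)(F)F>>C=CC[N:3]1[CH2:2][C@H:8](C)[C@@H:6](C(F)(F)F)[O:9]1`

The two reactions drawn here belong to one class: read from left to right, each is a 1,3-dipolar cycloaddition of a nitrone to an alkene.

The single change between the two structures lies on C6 of the alkene: the methyl member carries a methyl group there, and the trifluoromethyl member carries a trifluoromethyl group, with three fluorines in place of the three hydrogens of that methyl. This group sits directly on a reacting atom, an alkene carbon that takes a new bond. C8, the other alkene carbon, bears a methyl group in both members, and the double bond is drawn trans in both. The nitrone is the same molecule in both members: N3 carries a positive formal charge and an allyl group, is doubly bonded to the methylene carbon C2, and is singly bonded to O9, which carries the negative formal charge. Two bonds form, C2-C8 and O9-C6. C2-N3 drops to a single bond, and C8-C6 drops to a single bond. The terminal double bond of the allyl group stays as drawn. Each product is a neutral isoxazolidine, a saturated ring of five atoms running N3, C2, C8, C6, O9, with the allyl group on N3, a methyl group on C8 and the varied group on C6; C8 and C6 are stereocentres.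

The numbers compared are electronic energies in the gas phase; both members' barriers are counted from the separated molecules; the geometries come from B3LYP-D3(BJ)/def2-SVP for both levels; two barriers that lie 1.0 kcal/mol or less apart count as too close to call.

At B3LYP/def2-SVP, the methyl member has a barrier of 16.6 kcal/mol and the trifluoromethyl member one of 15.0 kcal/mol, a gap of 1.6 kcal/mol with the trifluoromethyl member as the lower.

The methyl member's barrier stands at 8.0 kcal/mol and the trifluoromethyl member's at 6.2 kcal/mol at B3LYP-D3(BJ)/def2-SVP; the gap is 1.8 kcal/mol, and the lower barrier is the trifluoromethyl member's.

Going from B3LYP/def2-SVP to B3LYP-D3(BJ)/def2-SVP, the barrier of the methyl member moves by -8.6 kcal/mol, that of the trifluoromethyl member by -8.8 kcal/mol; with its sign, as the trifluoromethyl member's barrier less the methyl member's, the gap reads -1.6 kcal/mol and then -1.8 kcal/mol: a move of 0.2 kcal/mol.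

For the 348 pairs counted in this class, which 443 reactions make up, the same change of level moves a barrier by 8.8 kcal/mol in the median and a pair's gap by 0.5 kcal/mol, sizes without sign; eight of ten gaps move by 0.9 kcal/mol or less; taken over the 245 pairs whose gap is called at B3LYP/def2-SVP: the same order at B3LYP-D3(BJ)/def2-SVP in 228, the other order in none, too close to call in 17; the class's count takes in this pair too.

Where a further pair of the class comes in, the gap at B3LYP-D3(BJ)/def2-SVP is estimated as the gap at B3LYP/def2-SVP, plus or minus 0.9 kcal/mol in eight cases of ten; the barriers themselves move at least twice as far: 8.8 kcal/mol in the median against 0.5 kcal/mol; these numbers leave aside how near either level comes to the truth.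

Here the gap moves by 0.2 kcal/mol, which is within the allowance of 0.9 kcal/mol; the order of the two holds, with the trifluoromethyl member the lower at B3LYP/def2-SVP as at B3LYP-D3(BJ)/def2-SVP.

How often such an estimate holds was counted on some computed cases of the class; for further cases it may hold less often.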